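`NC[C:1]#[N:8].C[CH:5]([C:9](=O)O)[CH3:7]`

Notes to self, one step, two partners. Start with what sits where. In the nitrile, C1 is triple-bonded to N8 and carries a methylene group, and that methylene carries the amino group. In the acid, C5 is the branching carbon: it holds a hydrogen, one methyl group, the carboxyl carbon C9 and a second methyl carbon, C7. H7 is one of the hydrogens on C7. So the carboxyl group sits directly on C5, and H7 sits one carbon over from it.

The step as drawn: `NC[C:1]#[N:8].C[CH:5]([C:9](=O)O)[CH3:7]>>C[CH:5]=[CH2:7].NC/[C:1](=[N:8]/[H])[C:9](=O)O`

Reading across: C9-C1 forms and H7-N8 forms, while C5-C9 breaks and C7-H7 breaks. So two bonds form and two break. C5-C7 rises to a double bond, which gives propene. C1-N8 drops to a double bond, which leaves C1 holding the carboxyl group and the methylene arm, with the former H7 now on N8. Going round C1, C9, C5, C7, H7 and N8 gives the ring of six atoms that the reacting atoms form at the transition state.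

That is all the drawing offers. What should the step cost, and in what sequence should things go?

The forecaster reasoned that two strong sigma bonds must be broken and that the price should be steep. The forecaster thought that C9 and C1 would both be electrophilic, so that no natural pairing of donor and acceptor would lower the barrier. The forecaster expected the two carbons to repel each other and the path to be strongly asynchronous. The forecaster reasoned that the loosening of C5-C9 should lead with help from the hydrogen shift. It expected the new C9-C1 bond to form only once the carboxyl fragment had largely detached. The transition state would then lie late, close to a loose arrangement of propene, a carboxyl unit and a partly protonated nitrile. The forecaster pictured one saddle point joining a first phase of bond breaking to a second phase of carbon-carbon bond formation, and that would make two stages.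

Now the calculation. The level is B3LYP-D3(BJ)/def2-SVP in the gas phase and the energies are given in electronic energy, unless something else is named; a barrier is counted from the complex of the two partners. By bond order is meant the Wiberg bond order in the IAO basis.

Along the stretch where the bonds change, the atoms to watch are C9 and C1, which have to bond, and C5 and C9, which have to part. The hydrogen between C7 and N8 is worth keeping an eye on as well. 25% into the stretch of the path in which the bonds change, the electronic energy at B3LYP-D3(BJ)/def2-SVP in the gas phase stands at 54.4 kcal/mol above the complex of the two partners; C9-C1 is 1.95 Å long (bond order 0.29), H7-N8 is 1.65 Å long (0.11), C5-C9 is 1.58 Å long (0.90), C7-H7 is 1.10 Å long (0.83).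

Next comes the matter of sequence. On the two carbon-carbon changes: the blind forecast that C5-C9 would change before C9-C1 along the path does not hold: along the path C9-C1 changes before C5-C9. C9-C1 reaches half of its change at 37% of the stretch of the path in which the bonds change, and C5-C9 reaches half of its change at 61% of that stretch. For the hydrogen in transit, C7-H7 reaches half of its change at 48% of that stretch, and H7-N8 reaches half of its change at 49% of that stretch.

Where does the transition state sit on that stretch? The transition state lies at 51% of that stretch. The blind forecast that the transition state would be late does not hold: judged by how far the bond changes have come, the transition state is central.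

How high is that saddle point? The calculation finds a barrier in electronic energy above the complex of the two partners at B3LYP-D3(BJ)/def2-SVP in the gas phase that comes to 73.9 kcal/mol. Beside it stands a barrier in electronic energy above the complex of the two partners at ωB97M-V/def2-TZVP//B3LYP-D3(BJ)/def2-SVP in the gas phase that comes to 85.4 kcal/mol. For the height, the blind forecast of 62.0 kcal/mol for the barrier in electronic energy above the complex of the two partners at B3LYP-D3(BJ)/def2-SVP in the gas phase was 11.9 kcal/mol too low.

And how does the breaking carbon-carbon bond stand beside the others at the saddle point? C9-C1 is further along than C5-C9 at the transition state, and H7-N8 is further along than C5-C9 at the transition state. On the hydrogen's side, at the transition state, C5-C9 is less advanced than C7-H7.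

Then the overall shape of the path. The blind forecast that the path would run in two stages does not hold: the path runs in one stage.

Last thing to look at is the far side of the saddle point: what remains between C5 and C9, and between C7 and H7. 99% into the stretch of the path in which the bonds change, the electronic energy at B3LYP-D3(BJ)/def2-SVP in the gas phase stands at 45.3 kcal/mol above the complex of the two partners; C9-C1 is 1.53 Å long (bond order 0.91), H7-N8 is 1.02 Å long (0.86), C5-C9 is 2.39 Å long (0.07), C7-H7 is 1.88 Å long (0.05). The point at 99% of that stretch is not the path's end: its energy stands 23.9 kcal/mol above the minimum at the product end of the path. The whole path carries a reaction energy of 21.4 kcal/mol in electronic energy between the minima at the two ends of the path at B3LYP-D3(BJ)/def2-SVP in the gas phase.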